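In `[N-:2]=[N+:5]=[O:6].C[C:3]#[C:8]c1ccccc1Cl>>C[c:3]1[o:6][n:5][n:2][c:8]1-c1ccccc1Cl`, the alkyne carbon C3 carries a methyl group and the alkyne carbon C8 carries a benzene ring whose chlorine stands on the ring carbon next to the point of attachment. As drawn, from left to right, this step is a 1,3-dipolar cycloaddition of nitrous oxide to an alkyne. The left side holds two separate molecules. One is the three-atom chain `[N-:2]=[N+:5]=[O:6]`, with N2 at one end, N5 in the middle and O6 at the other end. As drawn, N2 bears a formal negative charge, N5 bears a formal positive charge and O6 bears none. The other molecule is the alkyne `C[C:3]#[C:8]c1ccccc1Cl`. The right side holds one molecule, `C[c:3]1[o:6][n:5][n:2][c:8]1-c1ccccc1Cl`, which has no formal charges and contains a ring of five atoms: O6, N5, N2, C8 and C3. Two bonds are new on this side. O6-C3 forms between the oxygen end of the chain and the methyl-bearing alkyne carbon. N2-C8 forms between the nitrogen end of the chain and the alkyne carbon bearing the chlorinated benzene ring. No bond is lost outright in the drawing. C3-C8, a triple bond in the alkyne, drops to a double bond in the ring, and O6-N5 drops to a single bond. The two carbons of the new ring come from the alkyne, and its other three atoms are the whole chain. In this class two molecules become one; everything here is at B3LYP-D3(BJ)/def2-SVP in the gas phase, the geometries and harmonic frequencies too; both reaction energies are taken between the separate, relaxed molecules of the two sides, the reactant side's energy being taken off the product side's. The correction of this step is +3.3 kcal/mol: its reaction energy is -43.5 kcal/mol in electronic energy and -40.2 kcal/mol with zero-point energy. Every vibration keeps some energy even at absolute zero, its zero-point energy; where two molecules join, part of their translation and rotation turns into new vibrations, which add to the product side's zero-point energy. Over all 22,029 computed steps in which two molecules become one, whatever their class, none larger than 28 non-hydrogen atoms, +4.5 kcal/mol is the median correction, and from +3.4 kcal/mol to +5.6 kcal/mol lie four in five; for a similar step of a class not counted here: add 4.5 kcal/mol to its electronic reaction energy; margin 1.1 kcal/mol. That margin comes from the classes counted, most of them cycloadditions, and holds less often outside them. In this one class 56 steps are counted: median correction +3.5 kcal/mol, four fifths of them between +3.2 kcal/mol and +3.9 kcal/mol; the step told here stands inside that range. The finer rule puts the reaction energy with zero-point energy of a further step of the class at its electronic reaction energy plus 3.5 kcal/mol, margin 0.4 kcal/mol, as far as that range reaches from the median; such a margin covers the correction alone and says nothing of how accurate either reaction energy is. The coarser rule, worked on this step, gives -39.0 kcal/mol where the calculation has -40.2 kcal/mol: 1.2 kcal/mol apart, outside the coarser rule's margin of 1.1 kcal/mol. The class's rule yields -43.5 kcal/mol plus 3.5 kcal/mol, that is -40.0 kcal/mol, and leaves 0.2 kcal/mol to the computed -40.2 kcal/mol: inside the class's margin of 0.4 kcal/mol; here the class's rule comes nearer.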